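`C=C[N:6]=[N+:4]=[N-:7].C[C:8](C)=[CH2:1]`

The ring in which the bonds change holds N6, N4, N7, C1 and C8, in the step `C=C[N:6]=[N+:4]=[N-:7].C[C:8](C)=[CH2:1]>>C=C[N:6]1[N:4]=[N:7][CH2:1][C:8]1(C)C`.

The step drawn here, read from left to right, is a 1,3-dipolar cycloaddition of an azide to an alkene.

Which molecules stand on the two sides? On the left stand two: the azide `C=C[N:6]=[N+:4]=[N-:7]`, with its chain of three nitrogens N6, N4 and N7, and the alkene `[CH2:1]=[C:8](C)C`, isobutene, whose double bond joins C8 to the methylene end C1. On the right stands one molecule, `C=CN1N=NCC1(C)C`, a triazoline with a five-membered ring.

Which bonds are new? Two bonds form: N6-C8 and N7-C1. Each end of the nitrogen chain takes one carbon of the alkene.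

Which bonds are gone? The drawing shows no bond broken outright. N6-N4 drops to a single bond, and C8-C1 drops to a single bond. The formal charges of the azide, plus on N4 and minus on N7, are absent from the product.

What sits at the reacting atoms? N6 carries the vinyl group, C8 two methyl groups and C1 two hydrogens, while N7 carries no substituent.

Both reaction energies are taken between the separate, relaxed molecules of the two sides, the reactant side's energy being taken off the product side's; everything here is at B3LYP-D3(BJ)/def2-SVP in the gas phase, the geometries and harmonic frequencies too; the class is one in which two molecules become one; free energies are for ideal gases at 298.15 K, each species at 1 atm.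

In electronic energy the reaction energy is -28.4 kcal/mol, in free energy -11.6 kcal/mol: this step's correction comes to +16.8 kcal/mol.

By itself the entropy term is +13.8 kcal/mol: of two molecules' translation and rotation only one molecule's is left in the product; the remaining +3.0 kcal/mol of the correction comes from zero-point energy and thermal enthalpy.

Across all classes, over 22,021 computed steps in which two molecules become one (none larger than 28 non-hydrogen atoms), the corrections have their median at +18.1 kcal/mol; +16.1 kcal/mol to +19.7 kcal/mol holds four in five; a step of an unknown class can go by this: add 18.1 kcal/mol to its electronic reaction energy, give or take 2.0 kcal/mol. That count is mostly of cycloadditions, though, and a whole class of any kind can lie outside its margin, often at about 15 kcal/mol.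

Counting this class alone, 636 steps give a median correction of +17.5 kcal/mol, four in five between +16.6 kcal/mol and +18.5 kcal/mol; the step told here stands inside that range.

The class's rule gives a further step's reaction energy in free energy as its electronic reaction energy plus 17.5 kcal/mol, give or take 1.0 kcal/mol, that range's farthest reach from its median; the margins told here describe the correction's spread, not the reaction energy's accuracy.

Worked on this step, the rule by the count of molecules gives -10.3 kcal/mol; computed: -11.6 kcal/mol; 1.3 kcal/mol apart, inside the count's margin of 2.0 kcal/mol.

The class's rule yields -28.4 kcal/mol plus 17.5 kcal/mol, that is -10.9 kcal/mol, and leaves 0.7 kcal/mol to the computed -11.6 kcal/mol: inside the class's margin of 1.0 kcal/mol; on this step the class's rule is the closer of the two.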